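`C[c:4]1[nH][n:5][c:2](O)[c:7]1N`

One bond has to be made in this step: C4-N5 forms. The step breaks none of the drawn bonds; three ring bonds are redrawn. In the reactant `C[c:4]1[nH][n:5][c:2](O)[c:7]1N` a five-membered ring holds two adjacent nitrogen atoms and three carbon atoms. C4 bears the methyl group, C2 the hydroxyl group and C7 the amino group, and N5 is the ring nitrogen that carries no hydrogen. C4 and N5 are both attached to the nitrogen that carries the hydrogen, so the new bond closes a three-membered ring inside the old one, and the product `C[C@:4]12N[N:5]1[C:2](O)=[C:7]2N` is bicyclic. In the product drawing C4 has four single bonds and is a stereocentre. C7-C4 drops to a single bond, C2-N5 drops to a single bond, and C2-C7 rises to a double bond. At the saddle point the reacting atoms C4 and N5 form a ring of three atoms with the bridging nitrogen.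

The saddle point and the minima on both sides of it were optimised at one level, and every other level enters as a single point on those geometries. How high is the climb from the reactant minimum at the level of the optimisation? What do the other two levels make of the same climb, and of the energy of the bicyclic product? By how much does each of them move the barrier? For the energies a convention is needed: the level is B3LYP-D3(BJ)/def2-SVP in the gas phase and the energies are given in electronic energy, unless something else is named; a barrier is counted from the minimum at the reactant end of the path.

For the ring closure the computed result is a 102.3 kcal/mol barrier in electronic energy above the minimum at the reactant end of the path at B3LYP-D3(BJ)/def2-SVP in the gas phase. Next comes a 101.8 kcal/mol barrier in electronic energy above the minimum at the reactant end of the path at B3LYP/def2-SVP//B3LYP-D3(BJ)/def2-SVP in the gas phase. The third level yields a 99.1 kcal/mol barrier in electronic energy above the minimum at the reactant end of the path at M06-2X/def2-TZVP//B3LYP-D3(BJ)/def2-SVP in the gas phase.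

The product minimum is treated in the same order of levels. The calculation finds a reaction energy in electronic energy between the minima at the two ends of the path at B3LYP-D3(BJ)/def2-SVP in the gas phase that comes to 81.3 kcal/mol. The second entry is a reaction energy in electronic energy between the minima at the two ends of the path at B3LYP/def2-SVP//B3LYP-D3(BJ)/def2-SVP in the gas phase that comes to 80.6 kcal/mol. The third is a reaction energy in electronic energy between the minima at the two ends of the path at M06-2X/def2-TZVP//B3LYP-D3(BJ)/def2-SVP in the gas phase that comes to 75.4 kcal/mol.

The shifts against the level of the optimisation come next. In electronic energy in the gas phase, the change from B3LYP-D3(BJ)/def2-SVP to B3LYP/def2-SVP//B3LYP-D3(BJ)/def2-SVP moves the barrier, counted from the minimum at the reactant end of the path, by 0.5 kcal/mol, which counts as about the same. In electronic energy in the gas phase, the change from B3LYP-D3(BJ)/def2-SVP to M06-2X/def2-TZVP//B3LYP-D3(BJ)/def2-SVP lowers the barrier, counted from the minimum at the reactant end of the path, by 3.2 kcal/mol.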